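I start where the forecaster started. The forecaster thought of a group transfer around a closed loop of atoms. I check that against the drawing, `C=[CH:6][N:7](C(O)[C:2](O)=[O:8])[NH2:4]>>[H]/[N:4]=[N:7]/C(O)[C:2](O)([OH:8])[CH:6]=C`. H4 sits on N4. N4 is bonded to N7. N7 carries the vinyl carbon C6. C2 is the acid carbon and O8 is its doubly bonded oxygen. The loop is H4, N4, N7, C6, C2, O8. Six atoms. Good.

Now the bookkeeping. C2-C6 forms. O8-H4 forms. N7-C6 breaks. N4-H4 breaks. The hydrazine unit ends as a diazene, with N4-N7 a double bond, and C2-O8 drops to a single bond. I commit to that list and move on.

How high would the climb be? The forecaster reasoned that moving a carbon from nitrogen onto the acid carbon would demand much reorganisation. It reasoned that the vinyl carbon would have to swing across while the acid carbon pyramidalises. The forecaster judged the acid carbonyl a poor target for attack by carbon. It expected a high barrier, yet one that should stay below the range of homolysis.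

Where would the saddle point sit? The forecaster argued that making and breaking should be balanced. It therefore expected a central transition state. The new carbon-carbon bond should be partly made there, and the nitrogen-carbon bond should be stretched but still present.

That is the forecast. Now I go through the calculation, geometry to begin with.

I take the bond that closes onto the acid carbon. The optimised saddle point has C2-C6 at 1.88 Å at the transition state, against C2-C6 at 1.52 Å at the product end of the path. The blind forecast of 2.10 Å for C2-C6 at the transition state came out 0.22 Å too long.

Next, the bond that lets the vinyl carbon go. It starts with N7-C6 at 1.39 Å at the reactant end of the path, and the saddle point shows N7-C6 at 2.12 Å at the transition state. On this distance, the forecast of 1.95 Å for N7-C6 came out 0.17 Å too short.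

And the hydrogen? I find N4-H4 at 1.07 Å and O8-H4 at 1.69 Å.

Lengths alone do not tell me how far each bond has come. I need bond orders. A word on what they are: the charges are IAO charges and the bond orders are of Wiberg's kind, in the IAO basis, at B3LYP-D3(BJ)/def2-SVP. For the two bonds at C6, C2-C6 has made 56% of its change in bond order at the transition state, and N7-C6 has made 70% of its change in bond order. For the two bonds at H4, N4-H4 has made 19% of its change in bond order, and O8-H4 has made 17% of its change in bond order. As for the sequence, along the path C2-C6 changes before O8-H4, and along the path N4-H4 lags behind N7-C6. Along the path the bonds change in one stage. Over the whole set, the four forming and breaking bonds have made 41% of their change in bond order on average at the transition state. Concerning the place of the saddle point, the blind forecast that the transition state would be central holds: the transition state is central.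

Only the energy is left. The convention comes before any value: energies are given in electronic energy at ωB97M-V/def2-TZVP//B3LYP-D3(BJ)/def2-SVP in the gas phase, unless something else is named, and a barrier is counted from the minimum at the reactant end of the path. The far end of the path gives a reaction energy of 20.2 kcal/mol in electronic energy between the minima at the two ends of the path at ωB97M-V/def2-TZVP//B3LYP-D3(BJ)/def2-SVP in the gas phase. The geometry's own level yields a barrier of 77.9 kcal/mol in electronic energy above the minimum at the reactant end of the path at B3LYP-D3(BJ)/def2-SVP in the gas phase. A second functional gives a barrier of 82.9 kcal/mol in electronic energy above the minimum at the reactant end of the path at M06-2X/def2-TZVP//B3LYP-D3(BJ)/def2-SVP in the gas phase. The value I keep is a barrier of 81.3 kcal/mol in electronic energy above the minimum at the reactant end of the path at ωB97M-V/def2-TZVP//B3LYP-D3(BJ)/def2-SVP in the gas phase. The blind forecast of 39.0 kcal/mol for the barrier in electronic energy above the minimum at the reactant end of the path at ωB97M-V/def2-TZVP//B3LYP-D3(BJ)/def2-SVP in the gas phase came out 42.3 kcal/mol too low.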